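The step as drawn is `C=CC[N+:9](=[CH2:5])[O-:7].CS[C:8]#[C:6]C>>C=CC[N:9]1[CH2:5][C:8](SC)=[C:6](C)[O:7]1`. In `C=CC[N+:9](=[CH2:5])[O-:7]` the nitrogen N9 carries an allyl group and a formal positive charge. N9 is double-bonded to C5, a methylene carbon with two hydrogens and no other substituent, and single-bonded to O7, which carries a formal negative charge. The reacting chain of this partner is C5, N9, O7, with a carbon at one end and an oxygen at the other. In `C[C:6]#[C:8]SC` the triple bond joins C8 and C6. C8 bears a methylthio group through its sulfur atom, and C6 bears a methyl group, so each alkyne carbon carries a single substituent. The product `C=CC[N:9]1[CH2:5][C:8](SC)=[C:6](C)[O:7]1` shows how the two partners are joined: C5 is bonded to C8, the carbon with the sulfur group, and O7 is bonded to C6, the carbon with the methyl group. C5-C8 forms and O7-C6 forms in the same step. The product has no formal charges. N9 has three single bonds, to the allyl group, to C5 and to O7, and a double bond joins C8 and C6, which keep their methylthio and methyl groups. The product holds a five-membered ring of N9, C5, C8, C6 and O7, with the nitrogen and the oxygen adjacent. The carbon-carbon double bond of the allyl group is drawn unchanged on both sides and takes no part in the step.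

Each number in a solvent rests on single points at the gas-phase geometries, in electronic energy at B3LYP-D3(BJ)/def2-SVP, and is set against the gas phase; the barrier is counted from the complex of the two partners; up to 0.5 kcal/mol counts as about the same. At the saddle point the reacting atoms form a ring of five atoms: C5, C8, C6, O7 and N9. For this step the calculation finds a barrier of 13.3 kcal/mol in the gas phase. In acetonitrile the conductor-like model raises the barrier by 1.4 kcal/mol and SMD raises it by 0.9 kcal/mol. In toluene the conductor-like model raises the barrier by 0.7 kcal/mol and SMD raises it by 0.3 kcal/mol: the second counts as about the same as in the gas phase. In the conductor-like model the barrier comes out 0.7 kcal/mol higher in acetonitrile than in toluene. By charge is meant the IAO charge. The labelled atoms are C5, N9 and O7 of `C=CC[N+:9](=[CH2:5])[O-:7]` and C8 and C6 of `C[C:6]#[C:8]SC`: C5-C8 forms, O7-C6 forms, C5-N9 drops to a single bond, C8-C6 drops to a double bond, and N9-O7 is drawn as a single bond on both sides. The labelled atoms bear 0.24 e less charge, whatever its sign, at the transition state than at the reactant end of the path. Of every 100 steps computed alike whose labelled atoms bear over 0.10 e less charge, signs aside, at the transition state, acetonitrile in the conductor-like model lowers the barrier in 31, leaves it about the same in 36 and raises it in 33: this step is one of the 33 with the higher barrier; in SMD acetonitrile raises this step's barrier.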